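I start with the drawing. Here is the first ring: `FC(F)(F)[n:1]1[n:6][cH:9][n:7][n:2]1`. The ring has five atoms. Four of them are nitrogen and one is carbon, C9. A trifluoromethyl group stands on N1. The other member, `FC(F)[n:1]1[n:6][cH:9][n:7][n:2]1`, has a difluoromethyl group on N1. One hydrogen replaces one fluorine on the carbon bound to N1, and the rest of the drawing stays.

Now the step, for the first member: `FC(F)(F)[n:1]1[n:6][cH:9][n:7][n:2]1>>FC(F)(F)[N-:1][N+:6]#[CH:9].[N:7]#[N:2]`. C9-N7 breaks. N1-N2 breaks. N2 and N7 leave as dinitrogen, and N1, N6 and C9 stay behind as a chain. The varied group stands on N1, one end of a bond that breaks. I fix that and move on.

The forecaster reasoned that negative charge would build on N1 as the ring opens. It expected a fluorinated group there to ease that charge by inductive pull. The forecaster argued that the trifluoromethyl group would be the stronger acceptor, with one more fluorine and no hydrogen. It reasoned that the same pull would weaken N1-N2 in the reactant. The forecaster expected the trifluoromethyl member to have the lower barrier. It judged one fluorine at that position a mild perturbation, so it expected the two barriers to lie close.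

Now I need energies: unless something else is named, an energy here is an electronic energy at ωB97M-V/def2-TZVP on geometries from B3LYP-D3(BJ)/def2-SVP in the gas phase and a barrier is counted from the reactant at its lowest located minimum. The blind forecast that the trifluoromethyl member would have the lower barrier holds: the barrier in electronic energy above the reactant at its lowest located minimum at ωB97M-V/def2-TZVP//B3LYP-D3(BJ)/def2-SVP in the gas phase for the difluoromethyl member, 43.4 kcal/mol, is higher than that for the trifluoromethyl member, 38.4 kcal/mol. On the size of the gap, the blind forecast of 1.5 kcal/mol for the gap by which the trifluoromethyl member would lie below the other, both barriers taken in electronic energy above the reactant at its lowest located minimum at ωB97M-V/def2-TZVP//B3LYP-D3(BJ)/def2-SVP in the gas phase, came out 3.5 kcal/mol too small. I write the difference down plainly: the barrier in electronic energy above the reactant at its lowest located minimum at ωB97M-V/def2-TZVP//B3LYP-D3(BJ)/def2-SVP in the gas phase of the trifluoromethyl member lies 5.0 kcal/mol below that of the difluoromethyl member.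

I turn to the two transition states. I take N1-N2 now, the bond with the group at one end. N1-N2 at the transition state of the trifluoromethyl member, 2.31 Å, is longer than that bond at the transition state of the difluoromethyl member, 2.25 Å.

Next I want C9-N7, and I read it beside its partner bond, one member at a time. The trifluoromethyl member shows lengths of 1.75 Å for C9-N7 and 2.31 Å for N1-N2 at the transition state of the trifluoromethyl member. The difluoromethyl member shows lengths of 1.77 Å for C9-N7 and 2.25 Å for N1-N2 at the transition state of the difluoromethyl member.

How far have the bonds come? I need one convention here: the bond orders are of Wiberg's kind, in the IAO basis, at B3LYP-D3(BJ)/def2-SVP. The two members are about the same in the C9-N7 distance, the mean share of their change in bond order that the two breaking bonds have made and the synchronicity, all at the transition state. Where on the path do these saddle points sit? The transition state is late in both members.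

Where does the step end? I compare the two sides of each reaction. The reaction energy in electronic energy between the separate, relaxed molecules of the two sides at ωB97M-V/def2-TZVP//B3LYP-D3(BJ)/def2-SVP in the gas phase for the difluoromethyl member, 16.3 kcal/mol, is higher than that for the trifluoromethyl member, 11.3 kcal/mol.

One pair of barriers remains for me to read. The barrier in electronic energy above the reactant at its lowest located minimum at B3LYP-D3(BJ)/def2-SVP in the gas phase for the trifluoromethyl member, 33.2 kcal/mol, is lower than that for the difluoromethyl member, 37.8 kcal/mol.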